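Trust nothing yet, and read the drawing: `C[C:4]#[N+:5][CH2-:8].C/[CH:1]=[CH:3]/C(F)(F)F>>C[C:4]1=[N:5][CH2:8][C@@H:3](C(F)(F)F)[C@@H:1]1C`. On the left, C4 carries a methyl group and is triple-bonded to N5. N5 bears the formal positive charge, and its other neighbour is C8, a methylene end with the formal negative charge. C8 carries two hydrogens and is joined to nothing else. In the alkene, C1 carries a methyl group, C3 carries a trifluoromethyl group, and a double bond joins the two carbons. Count the atoms that must find new partners: C4 and C8 at the two ends of the chain through N5, and C1 and C3 at the two ends of the double bond. The labels say which end meets which. C4 meets C1, the carbon with the methyl group, and C8 meets C3, the carbon with the trifluoromethyl group. Two bonds form, C4-C1 and C8-C3. C1-C3 drops to a single bond. The drawn product holds a five-membered ring. Going round it, the atoms are C4, N5, C8, C3 and C1, and in that ring C4 carries a double bond to N5.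

The step drawn here, read from left to right, is a 1,3-dipolar cycloaddition of a nitrile ylide to an alkene.

Now the figures, each to be asked for by name, and each with its terms stated: the level is B3LYP-D3(BJ)/def2-SVP in the gas phase, the energies are given in electronic energy and a barrier is counted from the complex of the two partners, unless something else is named. By bond order is meant the Wiberg bond order in the IAO basis, by charge the IAO charge.

How long are C4-C1 and C8-C3 at a point on the climb? 26% into the stretch of the path in which the bonds change, the electronic energy at B3LYP-D3(BJ)/def2-SVP in the gas phase stands at 5.7 kcal/mol above the complex of the two partners; C4-C1 is 2.52 Å long (bond order 0.14), C8-C3 is 2.78 Å long (0.11).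

A sceptic wants the saddle point pinned down: where does the transition state lie? 38% of the stretch of the path in which the bonds change lies before the transition state.

Is a transition state placed there early or late? Early or late is judged here by the bond orders: on average the two forming bonds have come 21% of their way at the transition state (early under 40%, late over 60%), which makes it early; the place on the way, in per cent of the stretch, is a second measure.

How high is that climb? The calculation gives a 6.4 kcal/mol barrier at B3LYP-D3(BJ)/def2-SVP in the gas phase, in electronic energy, above the complex of the two partners. Beside it stands a 7.7 kcal/mol barrier at ωB97M-V/def2-TZVP//B3LYP-D3(BJ)/def2-SVP in the gas phase, in electronic energy, above the complex of the two partners.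

The path runs in one stage.

C1 and C3 still carry their methyl and trifluoromethyl groups, and C4 and C8 are the atoms to watch. What are C4-C1 and C8-C3 at a point beyond the transition state? 75% into the stretch of the path in which the bonds change, the electronic energy at B3LYP-D3(BJ)/def2-SVP in the gas phase stands at 16.8 kcal/mol below the complex of the two partners; C4-C1 is 1.91 Å long (bond order 0.76), C8-C3 is 2.09 Å long (0.70).

The path goes on beyond the point at 75% of that stretch: the energy there is still 50.6 kcal/mol above the minimum at the product end of the path. The computed step carries a -67.4 kcal/mol reaction energy at B3LYP-D3(BJ)/def2-SVP in the gas phase, in electronic energy, between the minima at the two ends of the path. This step's reaction energy is better taken from ωB97M-V/def2-TZVP, which on the same geometries gives -75.3 kcal/mol.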